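A: Look at the reactant, `C=C[C:4]1(C)[O:7][O:1]1`. It holds a ring of three atoms: one carbon, C4, and two oxygens, O7 and O1, which are bonded to each other. C4 also carries a methyl group and a vinyl group.

B: And the product?

A: `C=C/[C:4](C)=[O+:7]\[O-:1]`. The ring is gone. C4 still carries the methyl and the vinyl group, and it is drawn with a double bond to O7. O7 bears a formal positive charge, O1 a formal negative one, and the two oxygens are still joined.

B: Then the list of changes is short. C4-O1 breaks. C4-O7 rises to a double bond. The oxygen-oxygen bond is drawn single on both sides, so I leave it alone. With labels, please.

A: `C=C[C:4]1(C)[O:7][O:1]1>>C=C/[C:4](C)=[O+:7]\[O-:1]`.

B: My questions, then. How long is C4-O1 at the points we can look at, and what is left of it there? Do the bond changes come in one go or in separate stages? Where on the path does the transition state lie? And how high is it?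

A: Two conventions to begin with. For the bonds: by bond order is meant the Wiberg bond order in the IAO basis, by charge the IAO charge. For the energies: unless something else is named, an energy here is an electronic energy at B3LYP-D3(BJ)/def2-SVP in the gas phase, and a barrier is counted from the minimum at the reactant end of the path.

B: Good. Start at the reactant end, and keep your eye on the carbon-oxygen bond that has to open.

A: In the calculation, 3% into the stretch of the path in which the bonds change, the electronic energy at B3LYP-D3(BJ)/def2-SVP in the gas phase stands at 10.1 kcal/mol above the minimum at the reactant end of the path; C4-O1 is 1.48 Å long (bond order 0.88).

B: Next I want the top of the profile. Same bond, same two quantities.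

A: There the computed path has this to say: 87% into that stretch the energy stands at 39.5 kcal/mol; C4-O1 is 2.00 Å long (bond order 0.38).

B: Is that point the saddle itself?

A: Yes: the transition state comes at 87% of the stretch of the path in which the bonds change.

B: How does the calculation classify such a position?

A: Judged by how far the bond changes have come, the transition state is late.

B: And where does the breaking bond pass its midpoint?

A: By the bond orders, C4-O1 is half changed at 58% of the stretch of the path in which the bonds change.

B: That leaves the question of stages. Does anything separate the opening of the ring from the change at O7?

A: On that, along the path the bonds change in one stage.

B: So there is a single climb to name. State the barrier as a barrier, and give me the second level next to it.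

A: The ring opening has a 39.5 kcal/mol barrier in electronic energy above the minimum at the reactant end of the path at B3LYP-D3(BJ)/def2-SVP in the gas phase. On the same geometries, the single-point energies yield a 43.7 kcal/mol barrier in electronic energy above the minimum at the reactant end of the path at ωB97M-V/def2-TZVP//B3LYP-D3(BJ)/def2-SVP in the gas phase.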